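Start with the groups in `C/[CH:5]=[C:3](\O)C[C:7](N)=[O:9]>>C[CH:5]1[O:9][C:7]2(N)C[C:3]21O`: a hydroxyl group sits on C3, a methyl group and one hydrogen sit on C5, and an amino group and the carbonyl oxygen O9 sit on C7. Sorted by what happens to the bonds, this step stands with steps that start from one molecule, from a public data set, recomputed alike, in which likewise a carbon-carbon bond forms, a carbon-oxygen bond forms, a carbon-carbon double bond becomes a single bond and a carbon-oxygen double bond becomes a single bond. In the steps of one class the same bonds change and the same ones share an atom; the members have at most 9 non-hydrogen atoms. The starting material is one open-chain molecule that holds an enol and a primary amide. The enol double bond runs between C3 and C5, the amide carbonyl runs between C7 and O9, and a single methylene carbon links C3 to C7. Two bonds form. C7-C3 is a new bond that joins the enol carbon bearing the hydroxyl group to the carbonyl carbon. C5-O9 is a new bond that joins the enol carbon bearing the methyl group to the carbonyl oxygen. C3-C5 drops to a single bond, and C7-O9 drops to a single bond. The product is a bicycle with no double bond in it: a three-membered carbon ring of C3, C7 and the methylene carbon shares the C7-C3 bond with a four-membered ring of C3, C5, O9 and C7. O9 is now a ring ether oxygen between C5 and C7, and C7 bears the amino group on that ring.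
Geometries from B3LYP-D3(BJ)/def2-SVP; on them electronic energies in the gas phase, barriers from the minimum at the reactant end of the path. 79.3 kcal/mol at B3LYP/def2-SVP, 78.3 kcal/mol at B3LYP-D3(BJ)/def2-SVP: this step's barrier moves by -1.0 kcal/mol between the two. Its class, 118 steps computed alike, has a median of -0.4 kcal/mol for that change, with eight of ten from -0.9 kcal/mol to +0.4 kcal/mol: this step lies under the lower end of that span. In the median the class hardly moves, by -0.4 kcal/mol: what matters is the allowance; take the barrier at B3LYP/def2-SVP of a next step computed alike and add the median of its class; the barrier at B3LYP-D3(BJ)/def2-SVP should lie within 0.8 kcal/mol of that: it held in eight of ten or more of these steps. This step's own barriers, 79.3 kcal/mol at B3LYP/def2-SVP and 78.3 kcal/mol at B3LYP-D3(BJ)/def2-SVP, differ by 1.0 kcal/mol; the class's median added gives a sum of 78.9 kcal/mol, 0.6 kcal/mol away: within the allowance; the allowance is the greater distance from the median to an end of the span, so a step past the end nearer the median may still lie within it. This step is one of the 118 steps counted.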